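`[nH]1cnnc1Sc1[n:4][c:6]([C:3]([NH:5][c:1]2snc[n:2]2)=[O:7])c(cc1)Sc1cnc(cc1)C`

Across the step every bond stays in place: the pyridine ring keeps its arylthio and triazolylthio groups, and the amide keeps its carbonyl and the thiadiazole on N5. The molecule is `[nH]1cnnc1Sc1[n:4][c:6]([C:3]([NH:5][c:1]2snc[n:2]2)=[O:7])c(cc1)Sc1cnc(cc1)C`. C3 carries O7 and stands on ring carbon C6, the neighbour of N4; N5 carries H5 and thiadiazole carbon C1, which lies between the ring sulfur and N2. The moving part is C3-N5. The motion is a turn about the carbon-nitrogen bond of an N-aryl amide. The two forms differ in how the groups on N5 sit about that bond. The origin of both geometries and energies is the neural network potential OrbMol v2.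

Given a note on the starting form, the drawing and the kind of step, but no number, the forecaster took the start for an ordinary trans secondary amide, unusually well stabilised: H5 pointed toward N4 in a hydrogen-bonded contact, and the ring sulfur of the thiadiazole sat against O7. Rotation, it reasoned, had to break both contacts along with the amide resonance. The electron-poor thiadiazole already drew on the lone pair of N5, which it judged would reduce the intrinsic barrier, yet the lost contacts pushed the other way, and it placed the barrier above that of a simple anilide. For the end it pictured H5 beside O7 and the thiadiazole pushed toward the pyridine side, against the lone pair of N4 or, if the pyridine twisted, the bulky arylthio group on the neighbouring ring carbon. With the hydrogen bond gone and a cis secondary amide inherently worse, it put the end well above the start. At the saddle it saw the nitrogen lone pair leave the carbonyl and the axis stretch toward a single bond.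

The measure is gas-phase electronic energy, from the starting form. The calculation locates a saddle point 20.9 kcal/mol above the start. The barrier is that of one initial conformer. On the barrier the forecaster named 18.0 kcal/mol, which is 2.9 kcal/mol too low. The second minimum sits 8.9 kcal/mol above the first, and the profile also carries 12.0 kcal/mol for the reverse step. For end minus start the forecast was 9.0 kcal/mol, 0.1 kcal/mol too high. OrbMol v2 was fitted to ωB97M-V/def2-TZVPD. C1 and H5 trade places: C1 is on the side of O7 in the starting form, H5 in the final form. The named atoms trace the turn. The torsion angle O7-C3-N5-H5 is about 180° in the starting form, 111° at the top of the barrier and about 0° in the final form. At the top of the barrier both groups on N5 lean away from O7, one on each face of the carbonyl plane. In the starting form the angle sum at N5 is 360°, at the top of the barrier about 345°, in the final form 359°. C3-N5 moves from 1.36 Å in the starting form to 1.44 Å at the top of the barrier and to 1.38 Å in the final form. The guess for the axis at the transition state, 1.43 Å, came out 0.01 Å too short. C3-O7 reads 1.20 Å at the top of the barrier, against 1.22 Å in the starting form and 1.21 Å in the final form. H5···N4 goes from 2.2 Å through 2.7 Å at the top of the barrier to 4.0 Å. The twist about N5-C1 (zero when flat) goes from about 0° in the starting form to about 30° at the top of the barrier and to about 15° in the final form. The group joined through C6-C3 turns as well. Only one of the two ways over the top was followed.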